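Two bonds have to be made in `C/[N+:1]([O-:9])=[CH:6]/C1CC1.FC(F)(F)C[C:2]#[CH:7]>>C[N:1]1[O:9][CH:7]=[C:2](CC(F)(F)F)[C@H:6]1C1CC1`: C6-C2 and O9-C7. No bond drawn in the reactants breaks outright. C6-N1 drops to a single bond. C2-C7, a triple bond in `C#CCC(F)(F)F`, is a double bond in `CN1OC=C(CC(F)(F)F)[C@H]1C1CC1`. The step drawn here, read from left to right, is a 1,3-dipolar cycloaddition of a nitrone to an alkyne.

In `C/[N+:1]([O-:9])=[CH:6]/C1CC1`, N1 bears a methyl group, a formal positive charge and O9, which carries the formal negative charge; C6, doubly bonded to N1, bears one hydrogen and a cyclopropyl ring. In `FC(F)(F)C[C:2]#[CH:7]`, C7 is the terminal carbon with its hydrogen, and C2 bears a methylene group that is attached to a trifluoromethyl group. The new links run from C6 to C2 and from O9 to C7. The three fluorine atoms and the cyclopropyl ring take no part in the bonds that change as drawn. The product holds a five-membered ring. That ring runs through N1, O9, C7, C2 and C6; the methyl group stays on N1, the cyclopropyl ring on C6 and the side chain with the trifluoromethyl group on C2. N1 and O9 carry no formal charge in it. C7 keeps its hydrogen, and C6 keeps its own.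

The setting, unless another is named: electronic energy, B3LYP-D3(BJ)/def2-SVP, the gas phase; a barrier is measured from the complex of the two partners. For the bonds, the bond orders are of Wiberg's kind, in the IAO basis. The atom pairs to watch are C6 with C2 and O9 with C7, and 3% into the stretch of the path in which the bonds change, the electronic energy at B3LYP-D3(BJ)/def2-SVP in the gas phase stands at 9.2 kcal/mol above the complex of the two partners; C6-C2 is 2.75 Å long (bond order 0.05), O9-C7 is 2.40 Å long (0.09).

Where does the transition state lie? The transition state comes at 40% of the stretch of the path in which the bonds change. How far have the bond changes come at that point? Judged by how far the bond changes have come at the transition state, 31% on average (under 40% early, over 60% late), the transition state is early; the per cent of the stretch says where it lies on the way, which is another measure. Along the path the bonds change in one stage. At the transition state the reacting atoms C6, N1, O9, C7 and C2 form a ring of five atoms.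

How high is the barrier at that transition state? The calculation gives a barrier above the complex of the two partners, in electronic energy at B3LYP-D3(BJ)/def2-SVP in the gas phase that comes to 17.5 kcal/mol. Beside it stands a barrier above the complex of the two partners, in electronic energy at ωB97M-V/def2-TZVP//B3LYP-D3(BJ)/def2-SVP in the gas phase that comes to 20.4 kcal/mol.

What do C6-C2 and O9-C7 look like beyond the transition state? 75% into the stretch of the path in which the bonds change, the electronic energy at B3LYP-D3(BJ)/def2-SVP in the gas phase stands at 4.6 kcal/mol below the complex of the two partners; C6-C2 is 1.89 Å long (bond order 0.75), O9-C7 is 1.63 Å long (0.84). The path goes on beyond the point at 75% of that stretch: the energy there is still 36.0 kcal/mol above the minimum at the product end of the path. The step has a -40.6 kcal/mol reaction energy between the minima at the two ends of the path, in electronic energy at B3LYP-D3(BJ)/def2-SVP in the gas phase.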